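`COC(OC)[C:5](=[O:7])[CH:10]=[C:3]=[O:6].C[C:2]#[C:1]C`

Notes to self, groups first. On C5 sits a dimethoxymethyl group, and C5 also carries the carbonyl oxygen O7. Next to C5 stands C10, which bears a single hydrogen and is double-bonded to C3; C3 is double-bonded to O6, so C10, C3 and O6 make up a ketene unit. The other molecule is an alkyne: C1 and C2 joined by a triple bond, each with a methyl group and nothing else. With labels, the whole step is `COC(OC)[C:5](=[O:7])[CH:10]=[C:3]=[O:6].C[C:2]#[C:1]C>>COC(OC)[c:5]1[o:7][c:2](C)[c:1](C)[c:3](=[O:6])[cH:10]1`.

Now walk along the chain from O7: a double bond to C5, a single bond to C10, a double bond to C3. That run of four atoms has two ends, O7 and C3, and the alkyne offers two carbons, so joining end to carbon closes a ring. Both alkyne carbons carry a methyl group, so the two possible pairings draw the same product. The labels pair them like this: O7-C2 forms and C3-C1 forms, in the same step.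

Then go through the rest, bond by bond. O7 starts as a carbonyl oxygen and ends as a ring oxygen with two carbon neighbours, C5 and C2, and O7-C5 drops to a single bond. C5-C10 rises to a double bond. C10-C3 drops to a single bond, and C3 gains C1 as a neighbour while O6 stays on it as a carbonyl oxygen. C2-C1, triple in the alkyne, is a double bond in the product, and each of its carbons keeps its methyl group. The dimethoxymethyl group stays on C5 and the hydrogen stays on C10, and no atom leaves. The product is a six-membered ring of five carbons and one oxygen, with a carbonyl group in the ring.

How high is the barrier for this step?

No structure was relaxed in a solvent: each number there rests on single points at the gas-phase geometries and is set against the gas phase; energies are electronic, at B3LYP-D3(BJ)/def2-SVP, the barrier counted from the complex of the two partners; 0.5 kcal/mol or less counts as about the same. The calculation finds a barrier of 21.6 kcal/mol in the gas phase. In acetonitrile the conductor-like model lowers the barrier by 0.3 kcal/mol and SMD lowers it by 0.2 kcal/mol: both count as about the same as in the gas phase. In toluene the conductor-like model lowers the barrier by 0.2 kcal/mol and SMD lowers it by 0.3 kcal/mol: both count as about the same as in the gas phase. In the conductor-like model the barrier comes out about the same in acetonitrile and in toluene: 0.1 kcal/mol apart. Charges are IAO charges. The labelled atoms are C1 and C2 of the alkyne and C3, C5, C10, O6 and O7 of the chain with the ketene unit; at them O7-C2 and C3-C1 form, C5-C10 rises to a double bond, O7-C5 and C10-C3 drop to a single bond, and C2-C1 goes from triple to double. The labelled atoms bear about as much charge, whatever its sign, at the transition state as at the reactant end of the path. Take 100 steps computed alike whose labelled atoms bear about as much charge, signs aside, at the transition state: acetonitrile in the conductor-like model lowers the barrier in 46 of them, leaves it about the same in 36 and raises it in 18; this step is among the 36 with about the same barrier; in SMD acetonitrile leaves this step's barrier about the same.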